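Begin with what the drawing can vouch for. The starting structure is `CO[B:4](OC)[C@@H:3]1[CH:9]=[CH:7][CH:6]=[C:1]1Br`, a five-membered carbon ring. C3 is its one saturated ring carbon, and it carries a hydrogen and the boron atom B4 with two methoxy groups. C3 has two ring neighbours: C1 bears bromine and C9 bears a hydrogen. The ring double bonds are C1-C6 and C7-C9.

Which bonds have to change? B4-C3 breaks on either path, so the question is where boron lands. The shift onto the substituted carbon is drawn as `CO[B:4](OC)[C@@H:3]1[CH:9]=[CH:7][CH:6]=[C:1]1Br>>CO[B:4](OC)[C@:1]1(Br)[CH:3]=[CH:9][CH:7]=[CH:6]1`: B4-C1 forms, C1-C6 and C7-C9 become single, C3-C9 and C6-C7 become double, and C1 ends up holding boron and bromine both. The shift away from the group is drawn as `CO[B:4](OC)[C@@H:3]1[CH:9]=[CH:7][CH:6]=[C:1]1Br>>CO[B:4](OC)[C@H:9]1[CH:3]=[C:1](Br)[CH:6]=[CH:7]1`: B4-C9 forms, C1-C6 and C7-C9 become single, C6-C7 becomes double, and bromine stays on C1, now doubly bonded to C3.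

What could anyone foretell from these drawings alone? The forecaster reasoned that bromine would act on the ring to a like extent on both paths. It judged that the receiving carbon would be what tells them apart. The forecaster argued that boron approaching C1 would meet the bromine already there. The forecaster thought that a carbon bearing both boron and bromine would carry a penalty. The forecaster expected that the shift away from the group would have the lower barrier, and it guessed a definite gap between the two barriers.

Unless something else is named, an energy here is an electronic energy at ωB97M-V/def2-TZVP on geometries from B3LYP-D3(BJ)/def2-SVP in the gas phase and a barrier is counted from the reactant at its lowest located minimum. On the order of the two barriers, the blind forecast that the shift away from the group path would have the lower barrier holds: the barrier in electronic energy above the reactant at its lowest located minimum at ωB97M-V/def2-TZVP//B3LYP-D3(BJ)/def2-SVP in the gas phase on the shift away from the group path, 14.5 kcal/mol, is lower than that on the shift onto the substituted carbon path, 19.9 kcal/mol. The blind forecast of 3.0 kcal/mol for the gap by which the shift away from the group path would lie below the other, both barriers taken in electronic energy above the reactant at its lowest located minimum at ωB97M-V/def2-TZVP//B3LYP-D3(BJ)/def2-SVP in the gas phase, came out 2.4 kcal/mol too small.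

What, then, is the verdict between the two? The shift away from the group path is favoured over the shift onto the substituted carbon path, of the paths computed, and the barrier in electronic energy above the reactant at its lowest located minimum at ωB97M-V/def2-TZVP//B3LYP-D3(BJ)/def2-SVP in the gas phase of the shift away from the group path lies 5.4 kcal/mol below that of the shift onto the substituted carbon path.

A barrier height leaves open what the atoms are doing at the saddle point, and that has to be asked separately. For what comes next, bond orders are Wiberg bond orders in the IAO basis and charges are IAO charges, at B3LYP-D3(BJ)/def2-SVP. How far has the new bond come on each path? B4-C1 has made 51% of its change in bond order at the transition state of the shift onto the substituted carbon path, and B4-C9 has made 53% of its change in bond order at the transition state of the shift away from the group path. Does the bond being given up keep pace on the shift onto the substituted carbon? B4-C1 and B4-C3 are about equally far along at the transition state of the shift onto the substituted carbon path. Where along the path do the saddle points stand? The transition state is central in both paths.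

What of the carbon that receives boron? The calculation places -0.12 e on C1 at the transition state of the shift onto the substituted carbon path and -0.21 e on C9 at the transition state of the shift away from the group path. And the atoms that the two paths share? The two paths are about the same in the share of its change in bond order that B4-C3 has made, the charge on B4 and the charge on C3, all at the transition state.

Now the products, since a sceptic will want both ends of each path. The reaction energy in electronic energy between the reactant and the product, each at its lowest located minimum at ωB97M-V/def2-TZVP//B3LYP-D3(BJ)/def2-SVP in the gas phase on the shift onto the substituted carbon path, 2.0 kcal/mol, is higher than that on the shift away from the group path, -1.0 kcal/mol.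

One check remains: the two barriers once more, from the method that supplied the geometries. The barrier in electronic energy above the reactant at its lowest located minimum at B3LYP-D3(BJ)/def2-SVP in the gas phase on the shift away from the group path, 14.8 kcal/mol, is lower than that on the shift onto the substituted carbon path, 19.8 kcal/mol.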